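The exam question: follow the azide `CC[N:5]=[N+:3]=[N-:6]` and the alkene `C/[CH:4]=[CH:7]/C` along the reaction path to the ring product, and state where the transition state lies and how high the barrier is.

The bonds change in a ring of five atoms: N5, N3 and N6 of the azide, and C4 and C7 of the alkene. The reaction as drawn, with these labels, is `CC[N:5]=[N+:3]=[N-:6].C/[CH:4]=[CH:7]/C>>CC[N:5]1[N:3]=[N:6][C@@H:7](C)[C@@H:4]1C`. N5 carries the ethyl group, N3 is the central nitrogen, and N6 is the terminal nitrogen. C4 and C7 are the two carbons of the double bond, and each carries one methyl group. The step drawn here, read from left to right, is a 1,3-dipolar cycloaddition of an azide to an alkene.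

Two bonds form: N5-C4 joins the nitrogen with the ethyl group to one alkene carbon, and N6-C7 joins the terminal nitrogen to the other. N5-N3 drops to a single bond, and C4-C7 drops to a single bond. The product `CC[N:5]1[N:3]=[N:6][C@@H:7](C)[C@@H:4]1C` holds N5, N3, N6, C7 and C4 in one ring, with the ethyl group on N5 and a methyl group on each of C4 and C7. N5 and N6 each end up bonded to a ring carbon, and N3 is bonded to no carbon.

Unless something else is named, barriers are counted from the complex of the two partners and given in electronic energy, in the gas phase, at B3LYP-D3(BJ)/def2-SVP. Charges are IAO charges and bond orders are Wiberg bond orders in the IAO basis. The path has a single stage.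

On the path, look at N5-C4 and N6-C7: at 3% of the stretch of the path in which the bonds change, the electronic energy at B3LYP-D3(BJ)/def2-SVP in the gas phase is 11.1 kcal/mol above the complex of the two partners, with N5-C4 at 2.52 Å (bond order 0.06), N6-C7 at 2.58 Å (0.06).

Where does the transition state lie? 41% of the stretch of the path in which the bonds change lies before the transition state. The two forming bonds have made 34% of their change in bond order at the transition state, on average: by that measure (under 40% early, over 60% late) it is early; where it lies on the way, in per cent of the stretch, is another measure.

How high is the barrier? The calculation gives a barrier that comes to 19.6 kcal/mol in electronic energy above the complex of the two partners at B3LYP-D3(BJ)/def2-SVP in the gas phase. Beside it stands a barrier that comes to 24.2 kcal/mol in electronic energy above the complex of the two partners at ωB97M-V/def2-TZVP//B3LYP-D3(BJ)/def2-SVP in the gas phase.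

What are the distances N5-C4 and N6-C7 at the transition state? At 41% of the stretch of the path in which the bonds change, the electronic energy at B3LYP-D3(BJ)/def2-SVP in the gas phase is 19.6 kcal/mol above the complex of the two partners, with N5-C4 at 2.18 Å (bond order 0.31), N6-C7 at 2.16 Å (0.35).

Now look again at N5-C4 and N6-C7: at 98% of that stretch the energy is -14.9 kcal/mol, with N5-C4 at 1.60 Å (bond order 0.89), N6-C7 at 1.57 Å (0.93).

The path goes on beyond the point at 98% of that stretch: the energy there is still 9.2 kcal/mol above the minimum at the product end of the path. The step has a reaction energy that comes to -24.1 kcal/mol in electronic energy between the minima at the two ends of the path at B3LYP-D3(BJ)/def2-SVP in the gas phase.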